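On seeing these structures, the forecaster thought of one thing: an acyl group moving from oxygen to nitrogen inside a single molecule. Write the two ends on the board: `CC/[N:6]=[C:1](\C)[O:8][C:9](C)=O` goes over into `CC[N:6]([C:1](C)=[O:8])[C:9](C)=O`. What can you read off the drawing? In the reactant, N6 carries the ethyl group and is double-bonded to C1. C1 carries a methyl group and O8, and O8 is bonded to C9, the carbonyl carbon of the acetyl group. In the product, N6 is bonded to both C1 and C9, and O8 is the carbonyl oxygen on C1. Which bonds must change? N6-C9 forms and O8-C9 breaks. C1-O8 rises to a double bond, and C1-N6 drops to a single bond.

What did the forecaster make of that motion? The forecaster reasoned that N6 would have to swing toward C9. It reasoned that N6, C1, O8 and C9 would be tied into one small ring during the shift. The forecaster argued that such a ring would dictate the angle of attack on C9. It thought that the ideal approach would be out of reach. Both reacting groups should distort as a result. The forecaster assumed a strongly downhill reaction, but it reasoned that this distortion would still exact a price at the top of the path. The forecaster concluded that the transition state would be central. The forecaster guessed a figure for the barrier from the same argument.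

And the two bonds at that point? The forecaster pictured N6-C9 as still long there. It expected O8-C9 to be stretched as well, since that bond would have to loosen while C9 turned tetrahedral. The forecaster guessed a length for each.

Now turn to the calculation and take one item at a time. What is the motion at the top of the path? The calculation finds a saddle point with a single imaginary frequency of 360i cm-1. Of the stretching of the two forming and breaking bonds in the imaginary mode, N6-C9 makes up 43%, and of the stretching of the two forming and breaking bonds in the imaginary mode, O8-C9 makes up 57%.

Take the bond that forms. The optimised product has N6-C9 at 1.42 Å at the product end of the path, and the saddle point has N6-C9 at 1.90 Å at the transition state. The forecast of 1.95 Å for N6-C9 came out 0.05 Å too long, which counts as a hit.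

Now go to the bond that breaks. The optimised reactant has O8-C9 at 1.39 Å at the reactant end of the path, and the saddle point has O8-C9 at 1.75 Å at the transition state. The forecast of 1.75 Å for O8-C9 came out exactly right, which counts as a hit.

Lengths are one measure, and you also want bond orders. A word on the next numbers: bond orders are Wiberg bond orders in the IAO basis and charges are IAO charges, at B3LYP-D3(BJ)/def2-SVP. How far have the bonds come by the saddle point? For the pair that forms and breaks, the structure carries an N6-C9 bond order of 0.43 at the transition state and an O8-C9 bond order of 0.49. Around C1 you find a C1-O8 bond order of 1.28 and a C1-N6 bond order of 1.56. N6-C9 has made 39% of its change in bond order, and O8-C9 has made 51% of its change in bond order. The two forming and breaking bonds have made 45% of their change in bond order on average. The blind forecast that the transition state would be central holds: this is a central transition state.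

What about the charges on the three atoms that trade a bond? Compare a charge of -0.33 e on O8 at the reactant end of the path with a charge of -0.44 e on O8 at the transition state. For the nitrogen, set a charge of -0.33 e on N6 at the reactant end of the path beside a charge of -0.28 e on N6 at the transition state. The carbon in transit shows a charge of 0.53 e on C9 at the reactant end of the path and a charge of 0.50 e on C9 at the transition state.

That leaves the energy of the step. Energies are given in electronic energy at ωB97M-V/def2-TZVP//B3LYP-D3(BJ)/def2-SVP in the gas phase, unless something else is named, and a barrier is counted from the minimum at the reactant end of the path. For the step as a whole, the calculation gives a -19.1 kcal/mol reaction energy in electronic energy between the minima at the two ends of the path at ωB97M-V/def2-TZVP//B3LYP-D3(BJ)/def2-SVP in the gas phase. And how high is the top of the path? The climb comes out as a 17.5 kcal/mol barrier in electronic energy above the minimum at the reactant end of the path at ωB97M-V/def2-TZVP//B3LYP-D3(BJ)/def2-SVP in the gas phase. The blind forecast of 29.0 kcal/mol for the barrier in electronic energy above the minimum at the reactant end of the path at ωB97M-V/def2-TZVP//B3LYP-D3(BJ)/def2-SVP in the gas phase came out 11.5 kcal/mol too high.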